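`O=C1C[CH:6](O)[CH2:4]1`

Start with a ring of four reacting atoms at the saddle point, C6, H6, H4 and C4, in this reaction: `O=C1C[CH:6](O)[CH2:4]1>>[H][H].O=C1C[C:6](O)=[CH:4]1`. Sorted by what happens to the bonds, this step stands with steps that start from one molecule, from two public data sets, recomputed at one level, in which likewise a hydrogen-hydrogen bond forms, two carbon-hydrogen bonds break and a carbon-carbon single bond becomes a double bond. In the steps of one class the same bonds change and the same ones share an atom; the members have at most 9 non-hydrogen atoms.

What is the starting molecule? It is a cyclobutanone: four carbons in a ring, one of them the carbonyl carbon with its oxygen. Now look at the two ring atoms you need. C4 is bonded directly to the carbonyl carbon, and it bears two hydrogens, H4 and one other. C6 is the neighbour of C4 and bears a hydroxyl group and H6. On its other side, C6 is bonded to the methylene carbon of the ring, and that carbon joins it to the carbonyl carbon. Which bonds change? C6-H6 breaks. C4-H4 breaks. You are looking at two hydrogens on neighbouring ring carbons. And where do they end up? H6-H4 forms, and that new bond is a free hydrogen molecule. The other product is a cyclobutenone, in which C6-C4 rises to a double bond; C4 bears one hydrogen and C6 bears the hydroxyl group.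

In this class one molecule passes through the saddle point; its barriers here are measured from the minimum at the reactant end of the path, at B3LYP-D3(BJ)/def2-SVP, on that level's own geometries and harmonic frequencies, the gas ideal at 1 atm, 298.15 K. To the electronic barrier are added the changes in zero-point energy and thermal enthalpy and the entropy term, which is minus the temperature times the change in entropy. This step has an electronic barrier of 92.2 kcal/mol; in free energy it stands at 87.2 kcal/mol: a correction of -5.0 kcal/mol. Four in five of 87 counted steps of the class show a correction from -7.8 kcal/mol to -5.6 kcal/mol, median -6.6 kcal/mol; this step's correction lies over that range. With only the electronic barrier of a further step in hand: take off 6.6 kcal/mol, keep 1.2 kcal/mol as margin; at least four of five counted steps lay inside. On this step the rule predicts 85.6 kcal/mol, the calculation finds 87.2 kcal/mol, 1.6 kcal/mol away, outside the margin.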